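You have an amino group on one alkene carbon and a primary amide at the far end of the chain, with one methylene carbon between that amide and the alkene: `N/[CH:1]=[CH:7]\C[C:9](=O)[NH2:4]>>N[CH:1]([CH:7]1C[C:9]1=O)[NH2:4]`. A carbon-carbon bond forms, a carbon-nitrogen bond forms, a carbon-nitrogen bond breaks and a carbon-carbon double bond becomes a single bond: this pattern the step shares with the other members of its class, steps that start from one molecule, all from two public data sets, all recomputed alike. The sorting looks at the changing bonds and at which of them share an atom, at nothing beyond in the molecule; the members hold up to 10 non-hydrogen atoms.

What is the reactant, then? It is one open chain of four carbons. C1 carries the amino group and one hydrogen, and it is double-bonded to C7. C7 carries one hydrogen and the methylene carbon, and that methylene carbon is joined to C9, the carbonyl carbon of the amide, whose nitrogen is N4. Which atoms react? You need four of them: C1, C7, C9 and N4. The methylene carbon is not one of the four. What happens at C9? The C9-N4 bond breaks and the C9-C7 bond forms. Where does N4 end up? On C1, where the N4-C1 bond forms, and C1-C7 drops to a single bond. At the saddle point the reacting atoms form a ring of four atoms. And what is new in the product? It has a three-membered ring of C7, the methylene carbon and C9, with C9 still a carbonyl carbon, and C1, attached to that ring through C7, now bears two amino groups and one hydrogen.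

On geometries from B3LYP-D3(BJ)/def2-SVP throughout: electronic energies in the gas phase, with barriers from the minimum at the reactant end of the path. The barrier of this step: 75.5 kcal/mol at B3LYP-D3(BJ)/def2-SVP; 76.0 kcal/mol at ωB97M-V/def2-TZVP; the move, +0.5 kcal/mol. For that change the class's median is -1.7 kcal/mol over 182 steps computed alike; eight of ten lie between -3.8 kcal/mol and +2.4 kcal/mol; this step lies inside that span. Here the allowance outweighs the class's median move, -1.7 kcal/mol; what carries over to a next step computed alike is the barrier at B3LYP-D3(BJ)/def2-SVP plus the class's median, with an allowance of 4.1 kcal/mol, as an estimate of the barrier at ωB97M-V/def2-TZVP: the sum lay that near in eight of ten or more of the steps counted. This step's own barriers, 75.5 kcal/mol at B3LYP-D3(BJ)/def2-SVP and 76.0 kcal/mol at ωB97M-V/def2-TZVP, differ by 0.5 kcal/mol; with the median added the sum reads 73.8 kcal/mol and misses by 2.2 kcal/mol: within the allowance; on this step the median added makes the miss larger, not smaller. The 182 steps counted include this step.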